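Both reactions use the same ketone, `CC(=O)C(F)F`, and in both it meets a partner that has a methylene end on a nitrogen, with that nitrogen triple-bonded to a carbon. The step for the 4-fluorophenyl member is drawn as `Fc1ccc([C:1]#[N+:9][CH2-:2])cc1.C[C:6](C(F)F)=[O:3]>>C[C@:6]1(C(F)F)[C:1](c2ccc(F)cc2)=[N:9][CH2:2][O:3]1`. The hydrogen member is drawn as `[CH:1]#[N+:9][CH2-:2].C[C:6](C(F)F)=[O:3]>>C[C@@:6]1(C(F)F)[CH:1]=[N:9][CH2:2][O:3]1`. Each product carries a five-membered ring with one oxygen and one nitrogen in it.

Two bonds form in each reaction: C1-C6, between the carbon of the triple bond and the ketone carbon, and C2-O3, between the methylene carbon and the ketone oxygen. C6-O3 drops to a single bond in the same step, and C1-N9 drops from a triple to a double bond. The one thing I changed is the group on C1: a hydrogen in one reaction, a 4-fluorophenyl ring in the other. That group sits directly on an atom that gets a new bond.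

What does the swap do to the barrier? What happens to the bond at the changed carbon, and what happens at the methylene end, two atoms away from C1 along the partner? For the energies, energies are given in electronic energy at ωB97M-V/def2-TZVP//B3LYP-D3(BJ)/def2-SVP in the gas phase, unless something else is named, and a barrier is counted from the separated molecules. In the calculation, going from the hydrogen member to the 4-fluorophenyl member lowers the barrier in electronic energy above the separated molecules at ωB97M-V/def2-TZVP//B3LYP-D3(BJ)/def2-SVP in the gas phase by 1.9 kcal/mol, from -1.0 kcal/mol to -2.9 kcal/mol.

Now the two transition states, and for these the bond orders are of Wiberg's kind, in the IAO basis and the charges are IAO charges, at B3LYP-D3(BJ)/def2-SVP. On their position along the path, the transition state is early in both members.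

I start with the bond at the changed carbon. C1-C6 at the transition state of the 4-fluorophenyl member, 2.17 Å, is longer than that bond at the transition state of the hydrogen member, 2.11 Å. That same carbon carries a charge, and in the optimised structures the charge on C1 at the transition state of the 4-fluorophenyl member, 0.04 e, is more positive than that at the transition state of the hydrogen member, -0.08 e.

Then the methylene end, where the ketone oxygen meets C2. C2-O3 at the transition state of the 4-fluorophenyl member, 2.39 Å, is shorter than that bond at the transition state of the hydrogen member, 2.46 Å.

Which bond has come further within each member? C1-C6 is further along than C2-O3 at the transition state of the hydrogen member, and at the transition state of the 4-fluorophenyl member, C2-O3 is less advanced than C1-C6.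

On the remaining reacting atoms, the two members are about the same in the charge on C2, the charge on C6 and the charge on O3, all at the transition state.

Both reactions end in the ring, and as computed the reaction energy in electronic energy between the separate, relaxed molecules of the two sides at ωB97M-V/def2-TZVP//B3LYP-D3(BJ)/def2-SVP in the gas phase for the hydrogen member, -62.6 kcal/mol, and that for the 4-fluorophenyl member, -62.4 kcal/mol, are about the same.

Does the barrier go along with the C2-O3 distance at the transition state here?

In this pair the lower barrier in electronic energy above the separated molecules at ωB97M-V/def2-TZVP//B3LYP-D3(BJ)/def2-SVP in the gas phase goes with the shorter C2-O3 distance at the transition state.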